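`Fc1cccc([C:5]2=[C:4](C(F)(F)F)[C@@H:6]3CC[C@H:3]2[C:2]3=[O:7])c1`

A meta-fluorophenyl group sits on C5 and a trifluoromethyl group on C4, the two alkene carbons of the reactant, and the neighbouring bridgehead carbons C3 and C6 each carry one hydrogen. The reaction as drawn is `Fc1cccc([C:5]2=[C:4](C(F)(F)F)[C@@H:6]3CC[C@H:3]2[C:2]3=[O:7])c1>>[O+:7]#[C-:2].Fc1cccc([C:5]2=[CH:3]CC[CH:6]=[C:4]2C(F)(F)F)c1`. The step drawn here, read from left to right, is a cheletropic loss of carbon monoxide from a cyclic ketone to a diene.

What is the starting molecule? It is a bridged bicyclic ketone, `[O:7]=[C:2]1[C@H:6]2CC[C@@H:3]1[C:5](c1cccc(F)c1)=[C:4]2C(F)(F)F`, built on a six-membered carbon ring with two opposite ring carbons spanned by a one-carbon carbonyl bridge. Three routes join the bridgeheads C3 and C6: one through the carbonyl carbon C2, one through the alkene carbons C5 and C4, and one through two methylene groups. O7 is the carbonyl oxygen on C2.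

Which bonds break? Two do: C3-C2 and C6-C2, the bonds that tie the carbonyl carbon to the bridgeheads. C2 departs with O7 as its only partner. C2-O7, a double bond in the ketone, is drawn as the triple bond of carbon monoxide, `[C-:2]#[O+:7]`, with a formal positive charge on O7 and a formal negative charge on C2.

What becomes of the six-membered ring? C3-C5 rises to a double bond, C4-C6 rises to a double bond, and C5-C4 drops to a single bond. The product `Fc1cccc([C:5]2=[CH:3]CC[CH:6]=[C:4]2C(F)(F)F)c1` is a cyclohexadiene whose two double bonds flank C5-C4. C5 still bears the meta-fluorophenyl group, C4 the trifluoromethyl group, and C3 and C6 now each bear one hydrogen as alkene carbons.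

Counted from the reactant at its lowest located minimum: electronic energies, gas phase, geometries from B3LYP-D3(BJ)/def2-SVP throughout. Between B3LYP/def2-SVP and B3LYP-D3(BJ)/def2-SVP this step's barrier moves by -1.0 kcal/mol: from 36.4 kcal/mol to 35.4 kcal/mol. The class's own record, 378 steps computed alike: a median move of -1.1 kcal/mol, eight of ten from -1.8 kcal/mol to -0.6 kcal/mol: this step lies inside that span. The barrier at B3LYP/def2-SVP with the class's median added came within 0.7 kcal/mol of the barrier at B3LYP-D3(BJ)/def2-SVP in eight of ten or more of these steps: allow for as much on a next step of the class. For this step too the sum came within the allowance: 35.3 kcal/mol, 0.1 kcal/mol from its barrier at B3LYP-D3(BJ)/def2-SVP.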